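Bonds to account for, reading `C[C:3](=O)[N:1](C)/[C:5](C)=[N:2]/CC#N>>C[C:3](=O)[N:2](CC#N)/[C:5](C)=[N:1]/C`: C3-N2 has to be made and C3-N1 has to be broken. The step drawn here, read from left to right, is a 1,3-shift of an acyl group between the two nitrogens of an amidine.

Start with the reactant. It is an open chain with no ring anywhere, and neither structure carries a formal charge. C3 is the carbonyl carbon of an acetyl group: it holds a methyl group, a double bond to its oxygen, and its third bond goes to N1. N1 has three single bonds, to C3, to a methyl group and to C5. C5 is the amidine carbon; it holds a methyl group of its own, a single bond to N1 and a double bond to N2. N2 has two neighbours as drawn, C5 and the methylene end of a cyanomethyl group. The cyano group is attached through that methylene carbon, and none of its atoms reacts. Note the difference between the two nitrogens: N1 is the one with the methyl group, N2 the one with the cyanomethyl group, and the acetyl group starts out on N1. In the reactant C3 and N2 are linked only through N1 and C5, a chain of four atoms.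

In the product the new bond is C3-N2, so N2 now bears the acetyl group, the cyanomethyl group and C5, all through single bonds. C3-N1 is lost, N1-C5 rises to a double bond and C5-N2 drops to a single bond, leaving N1 with two neighbours, its methyl group and C5.

The geometries come from B3LYP-D3(BJ)/def2-SVP; the barriers, electronic energies in the gas phase, count from the reactant at its lowest located minimum. Between B3LYP-D3(BJ)/def2-SVP and B3LYP-D3(BJ)/def2-TZVP this step's barrier moves by +0.1 kcal/mol: from 29.2 kcal/mol to 29.3 kcal/mol. The 49 steps of its class computed alike show +0.2 kcal/mol in the median for that change, eight of ten between -0.4 kcal/mol and +1.0 kcal/mol: this step lies inside that span. A small median move, +0.2 kcal/mol: what counts on a next step of this class computed alike is the allowance, 0.8 kcal/mol around the barrier at B3LYP-D3(BJ)/def2-SVP with the median added: it held in eight of ten or more of these steps. This step's own sum, 29.4 kcal/mol, misses its barrier at B3LYP-D3(BJ)/def2-TZVP by 0.1 kcal/mol: within the allowance; without the median added the miss is 0.1 kcal/mol; this step is itself among the 49 steps counted.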